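As drawn, the nitrone `CC(C)(C)/[CH:3]=[N+:7](/C)[O-:5]` carries a tert-butyl group and a hydrogen on C3 and a methyl group on N7, and O5 is bound to N7 alone. Its partner, the alkyne `C[C:6]#[CH:1]`, has a methyl group on C6 and a hydrogen on C1. The product is `CC(C)(C)[C@H:3]1[N:7](C)[O:5][C:6](C)=[CH:1]1`. As drawn, from left to right, this step is a 1,3-dipolar cycloaddition of a nitrone to an alkyne.

The nitrone has a formal positive charge on N7 and a formal negative charge on O5, and the product carries no formal charge. Two bonds form: C3-C1 joins the carbon bearing the tert-butyl group to the hydrogen-bearing end of the alkyne, and O5-C6 joins the oxygen to the methyl-bearing end. No bond breaks as drawn. C3-N7 drops to a single bond, and the triple bond C1-C6 of the alkyne is a double bond in the product. The product is a five-membered ring of one nitrogen, one oxygen and three carbons. C3 now bears four different groups and is drawn with one definite configuration.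

One set of geometries, optimised at B3LYP-D3(BJ)/def2-SVP, serves both levels; the energies are electronic, in the gas phase; by reaction energy is meant the difference between the separate, relaxed molecules of the two sides. This step's reaction energy reads -44.1 kcal/mol at B3LYP/def2-SVP and -51.3 kcal/mol at B3LYP-D3(BJ)/def2-SVP; that is a shift of -7.2 kcal/mol. Over 416 counted steps of this class, the median shift is -6.9 kcal/mol, with eight of ten between -8.7 kcal/mol and -5.4 kcal/mol; this step is not among those counted; it lies inside that span. Given a further step of the class, the reaction energy at B3LYP-D3(BJ)/def2-SVP is estimated as the one at B3LYP/def2-SVP less 6.9 kcal/mol; the margin is 1.8 kcal/mol, as far as that span reaches from the median; what the margin covers is the shift's spread among the counted steps, not the error of either level. On this step: -44.1 kcal/mol less 6.9 kcal/mol gives -51.0 kcal/mol, against -51.3 kcal/mol at B3LYP-D3(BJ)/def2-SVP, 0.3 kcal/mol away, inside the margin.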